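The bonds to be made and broken can be read straight off the drawing: `O=C1CC[N+:2](=[CH2:8])[N-:7]1.COB(OC)[CH:9]=[CH2:5]>>COB(OC)[C@@H:9]1[CH2:8][N:2]2CCC(=O)[N:7]2[CH2:5]1`.

The step drawn here, read from left to right, is a 1,3-dipolar cycloaddition of an azomethine imine to an alkene.

Two molecules stand on the left. The azomethine imine is a five-membered ring with two adjacent nitrogens, N2 and N7, and a ring carbonyl group attached to N7. N2 carries the formal positive charge and is joined by a double bond to a methylene group, C8, outside the ring. N7 carries the formal negative charge. The alkene has two carbons: C9 bears a dimethoxyboryl group, and C5 is a methylene end.

One molecule stands on the right, with two five-membered rings sharing the bond between the two nitrogens. Two bonds form. C8-C9 is a new bond from the methylene carbon of the azomethine imine to the boron-bearing carbon of the alkene. N7-C5 is a new bond from the negatively charged nitrogen to the alkene's methylene end. C8-N2 drops to a single bond, and C9-C5 drops to a single bond. The new ring is made up of C9, C8, N2, N7 and C5. Neither nitrogen carries a formal charge in the product, and C9 is drawn as a stereocentre, with a hydrogen and the boron group on it.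

The class is one in which two molecules become one; a reaction energy here is the product side's energy less the reactant side's, taken between the separate, relaxed molecules of the two sides; a single level serves throughout, B3LYP-D3(BJ)/def2-SVP in the gas phase, for geometries and harmonic frequencies too; 298.15 K, every species an ideal gas at 1 atm. This step has an electronic reaction energy of -41.3 kcal/mol; in free energy it stands at -22.5 kcal/mol: a correction of +18.8 kcal/mol. Two molecules end as one, so free motion has turned into vibration: the entropy term alone comes to +15.0 kcal/mol; zero-point energy and thermal enthalpy make up the other +3.8 kcal/mol of the correction. Leaving the class aside and counting all 22,021 computed steps in which two molecules become one, none larger than 28 non-hydrogen atoms, +18.1 kcal/mol is the median correction, and from +16.1 kcal/mol to +19.7 kcal/mol lie four in five; so a step of no known class is estimated by its electronic reaction energy plus 18.1 kcal/mol, with 2.0 kcal/mol as the margin. The margin is too narrow for some kinds of joining, though, whose correction is only about 15 kcal/mol. In this one class 238 steps are counted: median correction +18.7 kcal/mol, four fifths of them between +17.7 kcal/mol and +19.7 kcal/mol; this step's own correction lies inside that range. For a further step of the class: add 18.7 kcal/mol to its electronic reaction energy to obtain the one in free energy; margin 1.0 kcal/mol, as far as that range reaches from the median; it is the correction's spread that the margin measures: how accurate the reaction energy is at this level is another matter. On this step, by the count of molecules alone, -41.3 kcal/mol plus 18.1 kcal/mol gives -23.2 kcal/mol, 0.7 kcal/mol from the computed -22.5 kcal/mol: inside the count's margin of 2.0 kcal/mol. Worked with the class's median, -41.3 kcal/mol plus 18.7 kcal/mol comes to -22.6 kcal/mol, 0.1 kcal/mol from the computed -22.5 kcal/mol, inside the class's margin of 1.0 kcal/mol; on this step the class's rule is the closer of the two.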